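`Fc1ccc([C:5]#[N+:4][CH2-:7])cc1.COCC[C:9]#[CH:6]>>COCC[C:9]1=[CH:6][CH2:7][N:4]=[C:5]1c1ccc(F)cc1`

`Fc1ccc([C:5]#[N+:4][CH2-:7])cc1.COC(=O)OC[C:9]#[CH:6]>>COC(=O)OC[C:9]1=[CH:6][CH2:7][N:4]=[C:5]1c1ccc(F)cc1`

Taken from left to right as drawn, each of the two reactions is a 1,3-dipolar cycloaddition of a nitrile ylide to an alkyne.

A single group separates the two reactions: the methoxymethyl member has a methoxymethyl group where the methoxycarbonyloxy member has a methoxycarbonyloxy group. On the left-hand side of each reaction stand two molecules. One is the nitrile ylide, common to both members: C5 bears a para-fluorophenyl ring and a triple bond to N4, and N4, with a formal positive charge, is joined to C7, a methylene end with a formal negative charge. The other is a terminal alkyne with the triple bond C9-C6, in which C6 bears a hydrogen and C9 bears a methylene carbon. The changed group is attached to that methylene carbon. On the right-hand side of each reaction stands one neutral molecule with a five-membered ring. The ring runs through C5, N4, C7, C6 and C9. Two bonds form, C5-C9 and C7-C6, and these are the bonds that the right-hand side has and the left-hand side has not. No bond is gone outright. C9-C6 is a double bond on the right-hand side, and the carbon-nitrogen bond at C5 is a double bond there as well. On each side the changed group stands one carbon away from C9 and is bonded to no atom whose bonds change.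

What is compared throughout is the electronic reaction energy in the gas phase; both reaction energies are defined alike: the difference between the separate, relaxed molecules of the two sides, with the left-hand side subtracted; the same structures, those optimised at B3LYP-D3(BJ)/def2-SVP, are used at both levels; reaction energies are ranked with their signs, the more negative being the lower, and not ranked at 1.0 kcal/mol or less apart. Taken at B3LYP-D3(BJ)/def2-SVP, the reaction energy is -90.5 kcal/mol in the methoxymethyl member's case and -95.0 kcal/mol in the methoxycarbonyloxy member's; the two differ by 4.5 kcal/mol, with the methoxycarbonyloxy member the lower. The methoxymethyl member's reaction energy at B3LYP-D3(BJ)/def2-TZVP amounts to -83.9 kcal/mol, the methoxycarbonyloxy member's to -88.8 kcal/mol: a difference of 4.9 kcal/mol, and the methoxycarbonyloxy member lies lower. The methoxycarbonyloxy member's reaction energy less the methoxymethyl member's equals the energy of an exchange on paper, in which the methoxycarbonyloxy member's reaction runs forwards and the methoxymethyl member's backwards. The shifts from B3LYP-D3(BJ)/def2-SVP to B3LYP-D3(BJ)/def2-TZVP are +6.6 kcal/mol (the methoxymethyl member) and +6.2 kcal/mol (the methoxycarbonyloxy member); the difference between the two changes by 0.4 kcal/mol, from -4.5 kcal/mol to -4.9 kcal/mol. The count for this class covers 330 pairs built from 305 reactions: the median shift of a reaction energy is 5.7 kcal/mol in size, the median change of a difference 0.3 kcal/mol; eight in ten differences change by 0.6 kcal/mol or less; ranking is possible at B3LYP-D3(BJ)/def2-SVP for 193 pairs: at B3LYP-D3(BJ)/def2-TZVP the ranking comes out the same in 174, opposite in none, too close to call in 19; the pairs counted for the class include this pair. For one more pair from the class, carry the difference at B3LYP-D3(BJ)/def2-SVP over unchanged; eight times out of ten the difference at B3LYP-D3(BJ)/def2-TZVP lies within 0.6 kcal/mol of that; in 174 of the 193 ranked pairs the lower member stays the same; a difference changes by 0.3 kcal/mol in the median, a reaction energy on its own shifts by 5.7 kcal/mol: at least twice as much; the 0.6 kcal/mol reflects how the differences scatter, not how accurate either level is. Carried over unchanged, this pair's difference would be off by 0.4 kcal/mol, within the 0.6 kcal/mol allowed; and the methoxycarbonyloxy member keeps the lower reaction energy from B3LYP-D3(BJ)/def2-SVP to B3LYP-D3(BJ)/def2-TZVP.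

How often such an estimate holds was counted on some computed cases of the class; for further cases it may hold less often.

On the same geometries the more reliable ωB97M-V/def2-TZVP gives reaction energies of -93.0 kcal/mol for the methoxymethyl member and -97.9 kcal/mol for the methoxycarbonyloxy member.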